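At the reactant end of the path stand two separate molecules, and the step joins them as drawn: `c1ccc([C:4]#[N+:8][S-:1])cc1.CC(C)[C:9]#[C:6]C>>CC(C)[c:9]1[c:4](-c2ccccc2)[n:8][s:1][c:6]1C`. The step drawn here, read from left to right, is a 1,3-dipolar cycloaddition of a nitrile sulfide to an alkyne. The nitrile sulfide carries a phenyl ring on C4. C4 is triply bonded to N8, N8 bears the formal positive charge, and S1, the terminal atom, bears the formal negative charge. In the alkyne, C9 and C6 are joined by a triple bond; C9 bears an isopropyl group and C6 a methyl group. The two alkyne carbons therefore differ, and the drawing says which goes where: C9 is bonded to C4 in the product, and C6 is bonded to S1. Two bonds form, C4-C9 and S1-C6. The product holds a five-membered ring. Going round that ring, one meets S1, N8, C4, C9 and C6. The phenyl ring stays on C4, the isopropyl group on C9 and the methyl group on C6. The formal charges on N8 and S1 are absent from the drawn product. C4-N8 and C9-C6, triple bonds on the left of the arrow, are ring bonds on the right of it. What the drawing leaves open is the energy of this change and the place of the transition state along the way.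

In what comes next, unless something else is named, an energy here is an electronic energy at B3LYP-D3(BJ)/def2-SVP in the gas phase and a barrier is counted from the complex of the two partners. Throughout, the bond orders are of Wiberg's kind, in the IAO basis and the charges are IAO charges. Along the path the bonds change in one stage. Where on the way from the two molecules to the ring does the transition state lie? The transition state lies at 23% of the stretch of the path in which the bonds change. How high is the barrier? It comes out in the calculation as an 18.8 kcal/mol barrier at B3LYP-D3(BJ)/def2-SVP in the gas phase, in electronic energy, above the complex of the two partners, and as a 21.2 kcal/mol barrier at ωB97M-V/def2-TZVP//B3LYP-D3(BJ)/def2-SVP in the gas phase, in electronic energy, above the complex of the two partners. How far have the bond changes come at the transition state? Judged by how far the bond changes have come at the transition state, 19% on average (under 40% early, over 60% late), the transition state is early; the per cent of the stretch says where it lies on the way, which is another measure. For C4 and C9 on one side and S1 and C6 on the other, at 24% of the stretch of the path in which the bonds change, the electronic energy at B3LYP-D3(BJ)/def2-SVP in the gas phase is 18.8 kcal/mol above the complex of the two partners, with C4-C9 at 2.31 Å (bond order 0.25), S1-C6 at 2.70 Å (0.24). How long are C4-C9 and S1-C6 once the energy stands below the complex of the two partners? At 73% of that stretch the energy is -25.1 kcal/mol, with C4-C9 at 1.60 Å (bond order 1.02), S1-C6 at 2.19 Å (0.89). From the point at 73% of that stretch the energy has 39.1 kcal/mol yet to fall to the minimum at the product end of the path. The calculation gives a -64.2 kcal/mol reaction energy at B3LYP-D3(BJ)/def2-SVP in the gas phase, in electronic energy, between the minima at the two ends of the path. With the geometries unchanged, a better level, ωB97M-V/def2-TZVP, gives this step a reaction energy of -73.3 kcal/mol.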